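The bonds to be made and broken can be read from the labels in this reaction: `CC(C)/[CH:6]=[S+:1]/[O-:9].C[C:7]#[C:5]c1ccccn1>>CC(C)[C@@H:6]1[S:1][O:9][C:5](c2ccccn2)=[C:7]1C`. The step drawn here, read from left to right, is a 1,3-dipolar cycloaddition of a sulfine (a thiocarbonyl oxide) to an alkyne.

Two bonds have to be made: C6-C7 and O9-C5. No bond has to be broken outright. C6-S1 drops to a single bond, and C7-C5, a triple bond in the alkyne, is a double bond in the product. The sulfine `CC(C)/[CH:6]=[S+:1]/[O-:9]` brings three of the reacting atoms, in the chain C6, S1, O9. C6 is joined to S1 by a double bond and carries one hydrogen and an isopropyl group. S1 has a formal positive charge and a single bond to O9, and O9 has a formal negative charge. The ends of this chain are C6 and O9, and S1 in the middle carries no other group. The alkyne `C[C:7]#[C:5]c1ccccn1` brings the other two reacting atoms, C7 and C5. C7 carries a methyl group. C5 carries a pyridine ring, attached through the ring carbon next to the ring nitrogen. The labels pair C6 with the methyl-bearing C7, and O9 with the pyridine-bearing C5. At the saddle point the reacting atoms form a ring of five atoms.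

What is new in the product is a ring of five atoms, closed by C6-C7 and O9-C5, with both formal charges gone. C6 is now a stereocentre bearing hydrogen, the isopropyl group, S1 and C7. C5 now bears O9 and the pyridine ring, and C7 bears C6 and the methyl group.

Gas phase, electronic energies, barriers from the separated molecules; the geometries come from B3LYP-D3(BJ)/def2-SVP. At M06-2X/def2-TZVP this step's barrier is 23.5 kcal/mol, at ωB97M-V/def2-TZVP 22.9 kcal/mol: a move by -0.6 kcal/mol. Over 511 steps of the class, computed alike, that change has a median of -0.5 kcal/mol; its middle eight tenths run from -1.1 kcal/mol to +0.2 kcal/mol: this step lies inside that span. Between M06-2X/def2-TZVP and ωB97M-V/def2-TZVP the class's median move is small, -0.5 kcal/mol: on a next step of this class computed alike it is the allowance that counts: 0.7 kcal/mol around the barrier at M06-2X/def2-TZVP with the median added, as in eight of ten or more of these steps. On this step itself 23.5 kcal/mol with the median added gives 23.0 kcal/mol, 0.1 kcal/mol from the 22.9 kcal/mol at ωB97M-V/def2-TZVP: within that allowance.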